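The reaction `c1cncc(C[C:2](=[O:6])[CH2:3][SiH3:4])c1>>c1cncc(C[C:2]([O:6][SiH3:4])=[CH2:3])c1` has one bond to make, Si4-O6, and one bond to break, Si4-C3.

As drawn, from left to right, this step is a 1,3-shift of a silyl group from carbon to oxygen.

What is the reactant? It is a ketone. C2 carries the carbonyl oxygen O6 by a double bond and has two carbon neighbours: C3 and an unlabelled methylene carbon. C3 is a methylene carbon as well, with two hydrogens, and it bears Si4. Si4 is the silicon of the silyl group and carries three hydrogens.

What sits beyond the reacting atoms? The unlabelled methylene links C2 to a pyridine ring. The ring carbon that holds this link has one ring carbon between it and the ring nitrogen. The nitrogen bears no substituent and no formal charge, and the molecule is neutral on both sides of the arrow. The ring and the linking methylene are drawn alike on both sides.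

Which atoms form the reacting chain? There are four. The chain runs from O6 through C2 and C3 to Si4, and in the reactant O6 and Si4 share no bond.

What becomes of the two bonds in this chain that do not break? C3-C2 rises to a double bond. C2-O6 drops to a single bond. No hydrogen changes its atom: the two on C3 and the three on Si4 stay where they are drawn.

What is new in the product? The product `[CH2:3]=[C:2](Cc1cccnc1)[O:6][SiH3:4]` is a silyl enol ether. O6 now bears Si4, and C3 is a methylene end that bears two hydrogens and a double bond to C2.

In this class one molecule passes through the saddle point; level, geometries and harmonic frequencies: B3LYP-D3(BJ)/def2-SVP, gas phase; both barriers count from the reactant at its lowest located minimum.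

Zero-point energy is what a molecule's vibrations keep at absolute zero; a barrier takes in its change from starting point to saddle point.

In electronic energy 33.1 kcal/mol, with zero-point energy 32.3 kcal/mol: this reaction's correction comes to -0.8 kcal/mol.

Over 135 counted reactions of the class: a median of -1.0 kcal/mol, -1.2 kcal/mol to -0.8 kcal/mol for four in five.

Taking 1.0 kcal/mol off the electronic barrier of each of these reactions gave the one with zero-point energy to within 0.2 kcal/mol in at least four cases in five: the margin to keep.

33.1 kcal/mol less 1.0 kcal/mol leaves 32.1 kcal/mol; computed: 32.3 kcal/mol; the gap, 0.2 kcal/mol, lies inside the margin.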